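`Br[c:3]1o[cH:9][cH:7][cH:8]1.Fc1cccc([CH:5]=[O:6])c1`

Notes to self: one saddle point, several levels. C3 carries the bromine and the ring oxygen, and its remaining ring neighbour is C8. C9, the other carbon next to the ring oxygen, carries one hydrogen and is bonded to C7. On the partner, C5 is the formyl carbon: it has one hydrogen, O6 doubly bonded to it, and a benzene ring with a fluorine at the meta position. The reaction as drawn is `Br[c:3]1o[cH:9][cH:7][cH:8]1.Fc1cccc([CH:5]=[O:6])c1>>Fc1cccc([C@H:5]2[C@@H:9]3O[C@@:3](Br)([CH:8]=[CH:7]3)[O:6]2)c1`.

As drawn, from left to right, this step is a hetero-Diels-Alder reaction of a diene with a heterodienophile.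

Reading the drawing: C9-C5 forms and C3-O6 forms, so the two atoms of the carbonyl group bridge the ring of five atoms. C5-O6 drops to a single bond, C9-C7 and C8-C3 each drop to a single bond, and C7-C8 rises to a double bond. At the saddle point the reacting atoms form a ring of six atoms, and the shape is endo.

The saddle point and the minima on both sides were optimised at B3LYP-D3(BJ)/def2-SVP, and every other level here is a single point on those geometries. How high is this saddle point? How far does the number differ from level to level? Here the level is B3LYP-D3(BJ)/def2-SVP in the gas phase, energies are told in electronic energy and a barrier is measured from the separated molecules, save where something else is named.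

For the saddle point itself, the calculation gives a barrier that comes to 24.2 kcal/mol in electronic energy above the separated molecules at B3LYP-D3(BJ)/def2-SVP in the gas phase. What do the single points give? The first one yields a barrier that comes to 30.8 kcal/mol in electronic energy above the separated molecules at B3LYP/6-31G(d)//B3LYP-D3(BJ)/def2-SVP in the gas phase. The second one has a barrier that comes to 27.2 kcal/mol in electronic energy above the separated molecules at B3LYP-D3(BJ)/def2-TZVP//B3LYP-D3(BJ)/def2-SVP in the gas phase. Next on the list comes a barrier that comes to 22.9 kcal/mol in electronic energy above the separated molecules at M06-2X/6-31G(d)//B3LYP-D3(BJ)/def2-SVP in the gas phase. The fourth one returns a barrier that comes to 26.2 kcal/mol in electronic energy above the separated molecules at M06-2X/def2-TZVP//B3LYP-D3(BJ)/def2-SVP in the gas phase.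

Now the reaction energies, in the same sequence. The geometry's own level has an 8.1 kcal/mol reaction energy in electronic energy between the separate, relaxed molecules of the two sides at B3LYP-D3(BJ)/def2-SVP in the gas phase. The first single point yields a 13.7 kcal/mol reaction energy in electronic energy between the separate, relaxed molecules of the two sides at B3LYP/6-31G(d)//B3LYP-D3(BJ)/def2-SVP in the gas phase. The second one has an 11.7 kcal/mol reaction energy in electronic energy between the separate, relaxed molecules of the two sides at B3LYP-D3(BJ)/def2-TZVP//B3LYP-D3(BJ)/def2-SVP in the gas phase. Then comes a 0.0 kcal/mol reaction energy in electronic energy between the separate, relaxed molecules of the two sides at M06-2X/6-31G(d)//B3LYP-D3(BJ)/def2-SVP in the gas phase. The fourth one returns a 4.7 kcal/mol reaction energy in electronic energy between the separate, relaxed molecules of the two sides at M06-2X/def2-TZVP//B3LYP-D3(BJ)/def2-SVP in the gas phase.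

How far does each single point stand from the geometry's own level? Taking the barrier shifts in the same sequence, going from B3LYP-D3(BJ)/def2-SVP to B3LYP/6-31G(d)//B3LYP-D3(BJ)/def2-SVP, in electronic energy in the gas phase, raises the barrier, counted from the separated molecules, by 6.6 kcal/mol. Next, going from B3LYP-D3(BJ)/def2-SVP to B3LYP-D3(BJ)/def2-TZVP//B3LYP-D3(BJ)/def2-SVP, in electronic energy in the gas phase, raises the barrier, counted from the separated molecules, by 3.0 kcal/mol. For the third single point, going from B3LYP-D3(BJ)/def2-SVP to M06-2X/6-31G(d)//B3LYP-D3(BJ)/def2-SVP, in electronic energy in the gas phase, lowers the barrier, counted from the separated molecules, by 1.3 kcal/mol. Finally, going from B3LYP-D3(BJ)/def2-SVP to M06-2X/def2-TZVP//B3LYP-D3(BJ)/def2-SVP, in electronic energy in the gas phase, raises the barrier, counted from the separated molecules, by 2.0 kcal/mol.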